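Faced with `COC(=O)[C:9](C)=[N+:3]=[N-:7].c1cncc(C[C:5]#[CH:6])c1>>COC(=O)[C@@:9]1(C)[N:3]=[N:7][CH:6]=[C:5]1Cc1cccnc1`, the forecaster pictured the three-atom diazo unit adding across the carbon-carbon triple bond. The step drawn here, read from left to right, is a 1,3-dipolar cycloaddition of a diazo compound to an alkyne. Partner A is `COC(=O)[C:9](C)=[N+:3]=[N-:7]`, which bears N3, N7 and C9, and partner B is `[CH:6]#[C:5]Cc1cccnc1`, which bears C5 and C6. In partner A, C9 carries a methyl group and the ester group and is doubly bonded to N3, and N3 is bonded to the terminal N7. In partner B, C5 is the internal alkyne carbon and carries the methylene link to the pyridine ring, and C6 is the terminal alkyne carbon with its hydrogen. Two bonds form, C9-C5 and N7-C6, while C9-N3 drops to a single bond and C5-C6 drops to a double bond. The product ring holds C9, N3, N7, C6 and C5, five atoms in all.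

The forecaster reasoned that the ester on C9 left partner A electron-poor. It reasoned that the empty orbital of partner A would govern its reactivity. The forecaster judged partner B essentially unactivated. It argued that placing the substituted C9 on the substituted C5 should add to the barrier. A second cost was expected as C9 pyramidalized and gave up conjugation to the ester group. It concluded that these effects would lift the barrier beyond what the orbital pairing alone should give. It reasoned that the empty orbital of partner A should be concentrated on C9 (probably a mistake, as in a diazo ester that orbital lies mainly on the nitrogens), and that C9-C5 should be the shorter forming bond at the transition state. Both lengths were expected to stay well beyond their final values, and the reactants were expected to be clearly bent already. It concluded that the transition state would be central.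

Turning to the calculation, here the level is ωB97M-V/def2-TZVP//B3LYP-D3(BJ)/def2-SVP in the gas phase, energies are told in enthalpy and a barrier is measured from the separated molecules, save where something else is named. The path runs in one stage. The frontier orbitals of the separated molecules come next. Partner A has the HOMO of partner A at -6.4 eV at B3LYP-D3(BJ)/def2-SVP and the LUMO of partner A at -1.8 eV at B3LYP-D3(BJ)/def2-SVP. Partner B has the HOMO of partner B at -6.9 eV at B3LYP-D3(BJ)/def2-SVP and the LUMO of partner B at -0.9 eV at B3LYP-D3(BJ)/def2-SVP. Across the pair, the gap from the HOMO of partner B to the LUMO of partner A at B3LYP-D3(BJ)/def2-SVP, 5.1 eV, is smaller than the gap from the HOMO of partner A to the LUMO of partner B at B3LYP-D3(BJ)/def2-SVP, 5.4 eV.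

Bending both molecules into the geometry of the saddle point has its price: the electronic distortion energy of partner A at B3LYP-D3(BJ)/def2-SVP in the gas phase, 20.7 kcal/mol, is larger than that of partner B, 12.3 kcal/mol. Set against that stands an electronic interaction energy of -22.1 kcal/mol between the two distorted partners at the transition state at B3LYP-D3(BJ)/def2-SVP in the gas phase. The electronic profile of the step has a barrier of 10.8 kcal/mol at B3LYP-D3(BJ)/def2-SVP in the gas phase, in electronic energy, above the separated molecules. Solvent is the next question. The barrier, counted from the separated molecules, rises by 1.9 kcal/mol on the way from the gas phase into the SMD (solvation model based on density) continuum model of toluene, at B3LYP-D3(BJ)/def2-SVP, in electronic energy. The barrier, counted from the separated molecules, rises by 2.5 kcal/mol on the way from the gas phase into the SMD (solvation model based on density) continuum model of acetonitrile, at B3LYP-D3(BJ)/def2-SVP, in electronic energy. The whole step, from one side to the other, comes to a reaction energy of -48.8 kcal/mol at ωB97M-V/def2-TZVP//B3LYP-D3(BJ)/def2-SVP in the gas phase, in enthalpy, between the separate, relaxed molecules of the two sides. The climb itself depends on the functional and the basis set. On the geometries optimised at B3LYP-D3(BJ)/def2-SVP, the saddle point's and those of the minima on both sides, the barrier in enthalpy above the separated molecules in the gas phase comes to 11.4 kcal/mol at B3LYP-D3(BJ)/def2-SVP, 10.3 kcal/mol at B3LYP-D3(BJ)/6-31G(d), 11.6 kcal/mol at PBE0-D3(BJ)/def2-SVP, 19.8 kcal/mol at ωB97X-D/def2-TZVP and 17.0 kcal/mol at ωB97M-V/def2-TZVP. The blind forecast of 23.0 kcal/mol for the barrier in enthalpy above the separated molecules at ωB97M-V/def2-TZVP//B3LYP-D3(BJ)/def2-SVP in the gas phase came out 6.0 kcal/mol too high.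

The optimised saddle point carries a single imaginary frequency of 482i cm-1. For the carbon-carbon contact, the structure has C9-C5 measuring 2.30 Å at the transition state. The forecast of 2.25 Å for C9-C5 came out 0.05 Å too short, which counts as a hit. The contact between nitrogen and carbon appears as N7-C6 measuring 2.17 Å. The forecast of 2.40 Å for N7-C6 came out 0.23 Å too long. The guess that C9-C5 would be the shorter forming bond does not hold. The closed ring has C9-C5 measuring 1.51 Å at the product end of the path and N7-C6 measuring 1.42 Å. The motion across the saddle point is shared between the two contacts: of the stretching of the two forming bonds in the imaginary mode, C9-C5 makes up 55%.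

How far has each bond come at this point? The charges are IAO charges and the bond orders are of Wiberg's kind, in the IAO basis, at B3LYP-D3(BJ)/def2-SVP. The two new bonds appear with a C9-C5 bond order of 0.29 at the transition state and an N7-C6 bond order of 0.32. Beside them stand a C9-N3 bond order of 1.23, a C5-C6 bond order of 2.52 and an N3-N7 bond order of 2.29. On the scale from reactant to product, C9-C5 has made 29% of its change in bond order, and N7-C6 has made 29% of its change in bond order. At the transition state, C9-C5 and N7-C6 are about equally far along. The blind forecast that the transition state would be central does not hold: the transition state is early.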